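The first thought on seeing the two structures would be that the alkene with its two carbonyl groups should be strongly electron-poor. The reaction as drawn is `FC(F)(F)c1cccc([N:1]=[N+:5]=[N-:3])c1.O=C1OC(=O)[CH:2]=[CH:9]1>>O=C1OC(=O)[C@@H:2]2[N:3]=[N:5][N:1](c3cccc(C(F)(F)F)c3)[C@H:9]12`. As drawn, from left to right, this step is a 1,3-dipolar cycloaddition of an azide to an alkene. Partner A is `[N-:3]=[N+:5]=[N:1]c1cccc(C(F)(F)F)c1`, which bears N1, N3 and N5, and partner B is `O=C1[CH:9]=[CH:2]C(=O)O1`, which bears C2 and C9.

In the drawing, N1 carries the aryl ring, whose trifluoromethyl group stands meta to it. N3 is the terminal nitrogen, and N5 lies between N1 and N3. C2 and C9 are the two alkene carbons of the anhydride ring, each joined to a carbonyl carbon. Two bonds form, N1-C9 and N3-C2, and a new ring of C2, N3, N5, N1 and C9 closes onto the anhydride ring along C2-C9. In the product as drawn, C9-C2 drops to a single bond, and N1-N5 drops to a single bond as well.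

From these drawings the forecaster reasoned that the filled orbital of the azide would meet the empty orbital of the alkene. It argued, mistakenly, that the highest filled orbital of the azide should be enriched at N3; in an azide that orbital is larger on the substituted nitrogen, here N1. The forecaster thought that the aryl group and its trifluoromethyl group would weaken the donor ability of the azide somewhat and, by the same mistake, that they would leave N1 as the less nucleophilic end, when it is the more nucleophilic one. The forecaster assumed that C2 and C9 would be electronically equivalent, so that any difference between the two forming bonds would have to come from the azide alone. It concluded that N3-C2 should be the more advanced bond at the transition state, with N3-C2 the shorter of the pair and N1-C9 clearly the longer. The forecaster judged that the favourable orbital match with the alkene should ease the climb to the transition state, and it reasoned that a gas-phase electronic barrier should come out below a free-energy barrier. The forecaster inferred that the forming bonds would still be long at that point, and it concluded that a reaction making two strong bonds should have an early transition state.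

With the forecast complete, the calculation can speak to each item, and the energies come first. Unless the sentence names something else, read every energy as electronic energy at PBE0-D3(BJ)/def2-TZVP on geometries from B3LYP-D3(BJ)/def2-SVP in the gas phase and every barrier as measured from the separated molecules. The medium is a first question. At B3LYP-D3(BJ)/def2-SVP, in electronic energy, the SMD (solvation model based on density) continuum model of toluene in place of the gas phase moves the barrier, counted from the separated molecules, by 0.2 kcal/mol: the two values count as about the same. For a second solvent, at B3LYP-D3(BJ)/def2-SVP, in electronic energy, the SMD (solvation model based on density) continuum model of acetonitrile in place of the gas phase moves the barrier, counted from the separated molecules, by 0.5 kcal/mol: the two values count as about the same. The choice of method is the next question. Level after level on the same structures (the saddle point and the minima on both sides, from B3LYP-D3(BJ)/def2-SVP), the barrier in electronic energy above the separated molecules in the gas phase reads 10.9 kcal/mol at B3LYP-D3(BJ)/def2-SVP, 15.5 kcal/mol at B3LYP-D3(BJ)/def2-TZVP, 16.9 kcal/mol at ωB97M-V/def2-TZVP, 14.7 kcal/mol at ωB97X-D/def2-SVP and 14.1 kcal/mol at PBE0-D3(BJ)/def2-TZVP. The blind forecast of 15.0 kcal/mol for the barrier in electronic energy above the separated molecules at PBE0-D3(BJ)/def2-TZVP//B3LYP-D3(BJ)/def2-SVP in the gas phase proved 0.9 kcal/mol too high, which counts as a hit. For the step as a whole, the calculation gives a -23.8 kcal/mol reaction energy in electronic energy between the separate, relaxed molecules of the two sides at PBE0-D3(BJ)/def2-TZVP//B3LYP-D3(BJ)/def2-SVP in the gas phase.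

The geometry of the saddle point comes next. The optimised structure has N1-C9 measuring 2.05 Å at the transition state. The forecast of 2.35 Å for N1-C9 proved 0.30 Å too long. The same structure has N3-C2 measuring 2.07 Å. The forecast of 2.15 Å for N3-C2 proved 0.08 Å too long, which counts as a hit. In the closed ring, the computed product has N1-C9 measuring 1.46 Å at the product end of the path and N3-C2 measuring 1.49 Å.

What does this geometry cost each partner? The electronic distortion energy of partner B at B3LYP-D3(BJ)/def2-SVP in the gas phase, 9.1 kcal/mol, is smaller than that of partner A, 23.0 kcal/mol. Against these stands an electronic interaction energy of -21.1 kcal/mol between the two distorted partners at the transition state at B3LYP-D3(BJ)/def2-SVP in the gas phase.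

The bonds themselves remain. By bond order is meant the Wiberg bond order in the IAO basis, by charge the IAO charge, at B3LYP-D3(BJ)/def2-SVP. The two forming bonds stand at N1-C9 with a bond order of 0.38 at the transition state and N3-C2 with a bond order of 0.40. Within the partners, the same point has N1-N5 with a bond order of 1.39, C9-C2 with a bond order of 1.41 and N3-N5 with a bond order of 2.09. The path runs in one stage, and along the path N3-C2 and N1-C9 change together. The saddle point carries a synchronicity of 0.99 at the transition state. N1-C9 has made 40% of its change in bond order at the transition state, and N3-C2 has made 41% of its change in bond order. The two forming bonds have made 40% of their change in bond order on average. The blind forecast that the transition state would be early does not hold: the transition state is central.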